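Which bonds change when the selenoxide `C[Se@:8](=[O:3])[CH2:4][CH2:5]CC#N` comes apart, and how are the energies of the two sides of this step related?

At selenium Se8 the structures show a methyl group, a doubly bound oxygen O3 and the methylene carbon C4; next to C4 stands C5, which carries H5 and a cyanomethyl arm. The reaction as drawn is `C[Se@:8](=[O:3])[CH2:4][CH2:5]CC#N>>C[Se:8][OH:3].N#CC[CH:5]=[CH2:4]`.

As drawn, from left to right, this step is a selenoxide syn elimination.

The left side holds one molecule, with Se8 drawn as a stereocentre. The right side holds two molecules. In `C[Se:8][OH:3]` the selenium is bound to O3, and O3 carries the former H5. The second product, `[CH2:4]=[CH:5]CC#N`, is a nitrile with a terminal double bond between C5 and C4, and C4 is its methylene end. The new bond on the product side is H5-O3. Gone from the product side are H5-C5 and C4-Se8. C5-C4 rises to a double bond. The selenium-oxygen bond is drawn double on the left and single on the right.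

A single level serves throughout, B3LYP-D3(BJ)/def2-SVP in the gas phase, for geometries and harmonic frequencies too; each reaction energy is the difference between the separate, relaxed molecules of the two sides: what the product side has, less what the reactant side has; in this class one molecule becomes two; free energies are for ideal gases at 298.15 K, each species at 1 atm. In electronic energy the reaction energy is 4.7 kcal/mol, in free energy -9.8 kcal/mol: this step's correction comes to -14.5 kcal/mol. -12.7 kcal/mol is the entropy term by itself: splitting one molecule into two trades vibration for translation and rotation; beside the entropy term stands -1.8 kcal/mol of zero-point energy and thermal enthalpy. Over all 8,144 computed steps in which one molecule becomes two, whatever their class, none larger than 24 non-hydrogen atoms, the median correction is -15.1 kcal/mol, four in five from -17.1 kcal/mol to -13.3 kcal/mol; without a class to go by, the estimate is the electronic reaction energy less 15.1 kcal/mol, give or take 2.0 kcal/mol. That margin comes from the steps counted, most of which lose a small molecule, and does not hold for every class: many steps that split a molecule take off about 18 kcal/mol. Set apart as this class, 106 counted steps show a median correction of -15.1 kcal/mol, with -16.4 kcal/mol to -14.1 kcal/mol for four in five; the step told here stands inside that range. The reaction energy in free energy of a further step of this class is estimated by its electronic reaction energy less 15.1 kcal/mol, the margin being 1.3 kcal/mol, that range's farthest reach from its median; the margins told here describe the correction's spread, not the reaction energy's accuracy. This step by the coarser rule: -10.4 kcal/mol, against -9.8 kcal/mol from the calculation, a gap of 0.6 kcal/mol, inside that rule's margin of 2.0 kcal/mol. With the class known, 4.7 kcal/mol less 15.1 kcal/mol comes to -10.4 kcal/mol, which leaves 0.6 kcal/mol to the computed -9.8 kcal/mol, inside the class's margin of 1.3 kcal/mol; the two estimates are equally close.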